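Let us put the structure on the board, `O[CH2:3][CH2:1][CH2:7]/[N:4]=[N:5]\[H]`, and start where the forecaster started. On seeing it, the forecaster pictured a cyclic array in which everything would happen in a single pericyclic event. The atoms are easy to trace. H5 sits on N5, N5 is doubly bonded to N4, N4 carries C7, C7 is joined to C1, and C1 to C3, the carbon that bears the hydroxyl group. H5 and the chain stand on the same side of the nitrogen-nitrogen double bond. What has to happen is drawn in `O[CH2:3][CH2:1][CH2:7]/[N:4]=[N:5]\[H]>>O[CH3:3].[CH2:7]=[CH2:1].[N:5]#[N:4]`. C3-H5 forms. N5-H5 breaks, C7-N4 breaks, and C3-C1 breaks. What leaves the board is `CO`, `C=C` and `N#N`.

Now the reasoning toward numbers. The forecaster reasoned that weak bonds to nitrogen would be traded for the very strong bond of dinitrogen, a new pi bond and a new bond from carbon to hydrogen. It reasoned that the driving force should therefore be very large. The forecaster thought the hydroxyl group would be a spectator that should not alter the barrier much. Fragmentations of this type would ordinarily ask for strong heating, the forecaster argued, but here the weak bond to H5 and the pull of dinitrogen should soften the climb. On the geometry, the forecaster expected H5 to be roughly midway yet closer to the nitrogen it comes from. The forecaster pictured C7-N4 as stretched, with dinitrogen expected to be only partly detached. From the large driving force, the forecaster inferred that the saddle point should come early.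

We turn to the optimised saddle point, where the reacting atoms form a ring of six. We begin with the travelling hydrogen. It starts from an N5-H5 distance of 1.06 Å at the reactant end of the path, and at the saddle point we find an N5-H5 distance of 1.17 Å at the transition state. On the receiving side the structure has a C3-H5 distance of 1.48 Å. For this contact, the forecast of 1.52 Å for C3-H5 came out 0.04 Å too long, which counts as a hit.

Next the bond that lets dinitrogen go. The computed geometry starts with a C7-N4 distance of 1.47 Å at the reactant end of the path and reaches a C7-N4 distance of 1.88 Å at the transition state. The forecast of 1.92 Å for C7-N4 came out 0.04 Å too long, which counts as a hit.

The remaining bond of the skeleton goes from a C3-C1 distance of 1.53 Å at the reactant end of the path to a C3-C1 distance of 2.17 Å at the transition state. What moves at the top of the path? The saddle point carries a single imaginary frequency of 1000i cm-1. In that mode, C3-H5 makes up 48% of the stretching of the four forming and breaking bonds in the imaginary mode, and N5-H5 makes up 43% of the stretching of the four forming and breaking bonds in the imaginary mode.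

Lengths alone do not tell us how far each bond has come, and for that we need a common measure: by bond order is meant the Wiberg bond order in the IAO basis, by charge the IAO charge, at B3LYP-D3(BJ)/def2-SVP. On this measure, C3-H5 stands at 31% of its change in bond order at the transition state, and N5-H5 stands at 33% of its change in bond order. For the two bonds of the skeleton, C7-N4 stands at 42% of its change in bond order, and C3-C1 stands at 54% of its change in bond order. The two bonds that only change their order show a bond order of 2.28 for N4-N5 and a bond order of 1.35 for C7-C1. Over the whole set, the four forming and breaking bonds have made 40% of their change in bond order on average. Where does that place the saddle point along the path? The blind forecast that the transition state would be early does not hold: this is a central transition state.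

What is left is the energy, and we fix our convention once: the level is ωB97M-V/def2-TZVP//B3LYP-D3(BJ)/def2-SVP in the gas phase and the energies are given in electronic energy, unless something else is named; a barrier is counted from the minimum at the reactant end of the path. From one end of the path to the other, the calculation gives a reaction energy in electronic energy between the minima at the two ends of the path at ωB97M-V/def2-TZVP//B3LYP-D3(BJ)/def2-SVP in the gas phase that comes to -29.6 kcal/mol. For the climb itself we obtain a barrier in electronic energy above the minimum at the reactant end of the path at ωB97M-V/def2-TZVP//B3LYP-D3(BJ)/def2-SVP in the gas phase that comes to 69.5 kcal/mol. Against that height, the blind forecast of 35.0 kcal/mol for the barrier in electronic energy above the minimum at the reactant end of the path at ωB97M-V/def2-TZVP//B3LYP-D3(BJ)/def2-SVP in the gas phase came out 34.5 kcal/mol too low.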